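Shown `C[N:5]=[N+:6]=[N-:7].CCC/[CH:3]=[CH:8]\C>>CCC[C@@H:3]1[N:5](C)[N:6]=[N:7][C@@H:8]1C`, the forecaster thought that neither partner would give the reaction a strong push. The step drawn here, read from left to right, is a 1,3-dipolar cycloaddition of an azide to an alkene. Partner A is `C[N:5]=[N+:6]=[N-:7]`, which bears N5, N6 and N7, and partner B is `C/[CH:8]=[CH:3]\CCC`, which bears C3 and C8. In partner A the three nitrogens form a chain, N5 to N6 to N7, and a methyl group stands on N5. In partner B a double bond joins C3 and C8, with a propyl group on C3 and a methyl group on C8. Two bonds form, N5-C3 and N7-C8. The product is a ring of five atoms, three of them nitrogen and two of them carbon.

What has to be known about such a step? Three things: how high the barrier stands, how long the forming bonds are at the saddle point, and what that saddle point looks like. Each of them was open to a forecast from the drawing alone.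

On the barrier, the forecaster reasoned that the main cost would be the energy needed to bend the azide and to pyramidalize the two alkene carbons. It reasoned that little stabilization should offset that cost.

On the lengths, the forecaster argued that the two ends of the azide would differ. N5 should be the more nucleophilic end, and N7 should be the more electrophilic one. The forecaster judged that C3 would be slightly more hindered than C8. It expected N7-C8 to be a little shorter than N5-C3.

On the look of the saddle point, the forecaster reasoned that the new bonds would still be long and the ring only partly developed. It expected the transition state to be central.

Now the calculation, and a convention comes with it. Unless something else is named, an energy here is an electronic energy at ωB97M-V/def2-TZVP on geometries from B3LYP-D3(BJ)/def2-SVP in the gas phase and a barrier is counted from the complex of the two partners. How many stages does the path have? The path has a single stage. Which pair of frontier orbitals stands closest? The gap from the HOMO of partner B to the LUMO of partner A at B3LYP-D3(BJ)/def2-SVP, 5.8 eV, is smaller than the gap from the HOMO of partner A to the LUMO of partner B at B3LYP-D3(BJ)/def2-SVP, 7.6 eV. And how much energy does the whole step release? The two ends of the path are separated by a -28.0 kcal/mol reaction energy between the minima at the two ends of the path, in electronic energy at ωB97M-V/def2-TZVP//B3LYP-D3(BJ)/def2-SVP in the gas phase.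

How high is the climb on the way there? The calculation gives a barrier that comes to 23.5 kcal/mol above the complex of the two partners, in electronic energy at ωB97M-V/def2-TZVP//B3LYP-D3(BJ)/def2-SVP in the gas phase. The blind forecast of 22.0 kcal/mol for the barrier in electronic energy above the complex of the two partners at ωB97M-V/def2-TZVP//B3LYP-D3(BJ)/def2-SVP in the gas phase proved 1.5 kcal/mol too low, which counts as a hit.

What, then, are the distances at the top of that climb? The optimised structure has an N5-C3 distance of 2.19 Å at the transition state. The forecast of 2.27 Å for N5-C3 proved 0.08 Å too long, which counts as a hit. The second forming bond comes with an N7-C8 distance of 2.13 Å. The forecast of 2.21 Å for N7-C8 proved 0.08 Å too long, which counts as a hit. For scale, the finished ring has an N5-C3 distance of 1.47 Å at the product end of the path and an N7-C8 distance of 1.49 Å.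

Distances alone leave the state of the bonding open, and so do orbital energies. The bond orders are of Wiberg's kind, in the IAO basis and the charges are IAO charges, at B3LYP-D3(BJ)/def2-SVP. Has any charge crossed between the partners at the saddle point? Partner A has taken up 0.08 e of charge at the transition state, and partner B has given up 0.08 e of charge at the transition state. What of the bonds themselves? The two new ones show an N5-C3 bond order of 0.31 at the transition state and an N7-C8 bond order of 0.36. Within the partners, the computed structure has an N5-N6 bond order of 1.43, a C3-C8 bond order of 1.52 and an N6-N7 bond order of 2.07.

How far has each new bond come on its way to the product? N5-C3 stands at 32% of its change in bond order, and N7-C8 stands at 37% of its change in bond order. The two forming bonds have made 34% of their change in bond order on average. The blind forecast that the transition state would be central does not hold: the saddle point is early.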